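We begin at the reactant end of the path and put the step on the board: `C[N+:3](=[CH2:5])[C-:9](c1ccco1)/[CH:6]=[C:7](/C)[CH3:10]>>C[N:3]([CH3:5])/[C:9](c1ccco1)=[CH:6]\[C:7](C)=[CH2:10]`. On the left all bonds still stand as drawn. N3 carries a methyl group and the formal plus charge, and a double bond joins it to C5. C9, bonded to N3, carries the formal minus charge and the furan ring. From C9 we go on to C6, and a double bond joins C6 to C7. C7 bears two methyl groups, and C10 is one of these, with H10 among its three hydrogens. So the chain reads C10, C7, C6, C9, N3, C5, and the two carbons that trade H10 stand at its two ends.

The step drawn here, read from left to right, is a [1,6] shift of hydrogen from a methyl group, cis to the dipole on the far carbon of the vinyl group, to the methylene end of a vinyl azomethine ylide, giving an N-methyl-1-aminodiene.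

Comparing the two sides of the board, H10-C10 breaks and H10-C5 forms. On the right the formal charges are gone, N3 carries two methyl groups, and C5 is one of them. C6-C9 rises to a double bond, C10-C7 rises to a double bond, C7-C6 drops to a single bond and N3-C5 drops to a single bond. The furan ring stays on C9 throughout.

We need two conventions on the board as well. For all that comes, energies are given in electronic energy at B3LYP-D3(BJ)/def2-SVP in the gas phase and a barrier is counted from the minimum at the reactant end of the path, unless something else is named. And for the bonds, bond orders are Wiberg bond orders in the IAO basis.

Now we walk along the path. Our eyes go to H10 and its two carbons, C5 and C10: 24% of the way along the stretch of the path in which the bonds change, the electronic energy at B3LYP-D3(BJ)/def2-SVP in the gas phase lies 3.0 kcal/mol above the minimum at the reactant end of the path; H10-C5 measures 1.78 Å (bond order 0.15), H10-C10 measures 1.15 Å (0.79).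

Where along this stretch does the transition state lie? The transition state comes at 46% of the stretch of the path in which the bonds change. And how high does it stand? The climb comes out as a barrier of 5.2 kcal/mol in electronic energy above the minimum at the reactant end of the path at B3LYP-D3(BJ)/def2-SVP in the gas phase. Right beside it stands a barrier of 7.6 kcal/mol in electronic energy above the minimum at the reactant end of the path at ωB97M-V/def2-TZVP//B3LYP-D3(BJ)/def2-SVP in the gas phase.

Judged by the bonds, is this transition state early or late? Early or late is judged here by the bond orders: on average the two forming and breaking bonds have come 39% of their way at the transition state (early under 40%, late over 60%), which makes it early; the place on the way, in per cent of the stretch, is a second measure. Along the path the bonds change in one stage.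

We return to H10 and the same two carbons, C5 and C10: 48% of the way along the stretch of the path in which the bonds change, the electronic energy at B3LYP-D3(BJ)/def2-SVP in the gas phase lies 5.1 kcal/mol above the minimum at the reactant end of the path; H10-C5 measures 1.44 Å (bond order 0.43), H10-C10 measures 1.34 Å (0.50).

The point at 48% of that stretch is not the path's end: its energy stands 24.1 kcal/mol above the minimum at the product end of the path. For the step as drawn, the calculation gives a -19.0 kcal/mol reaction energy in electronic energy between the minima at the two ends of the path at B3LYP-D3(BJ)/def2-SVP in the gas phase.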